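Take the step as drawn: `O=c1o[cH:6][cH:9][cH:2][cH:8]1.Fc1c(F)c(F)c([CH:5]=[CH2:4])c(F)c1F>>O=C1O[C@H:6]2[CH:9]=[CH:2][C@@H:8]1[CH2:4][C@H:5]2c1c(F)c(F)c(F)c(F)c1F`. What sits on the reacting atoms? In the pyrone ring, C6 carries the ring oxygen and C8 stands next to the carbonyl carbon. In the alkene, C5 carries the pentafluorophenyl ring and C4 is the bare methylene end. As drawn, from left to right, this step is a Diels-Alder reaction of a 2-pyrone with an alkene. Two bonds form, C8-C4 and C6-C5, while C4-C5 drops to a single bond and C2-C9 rises to a double bond. In the product, the ester group bridges C6 and C8.

How hard should this be? The forecaster reasoned that the ring would have to give up its cyclic delocalization, which should make it a sluggish diene. It reasoned that the pentafluorophenyl group would blunt the nucleophilicity of the vinyl group, so any polar acceleration should stay modest. The forecaster expected some help from the aryl ring, which should stabilise a partly formed radical centre at C5. And the whole step? The forecaster expected the trade of two pi bonds for two sigma bonds to be favourable. It expected three costs against that: the lost delocalization of the ring, the lost conjugation between vinyl group and aryl ring, and the price of the bridged bicycle.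

Now to the calculation. What follows is electronic energy at ωB97M-V/def2-TZVP on geometries from B3LYP-D3(BJ)/def2-SVP in the gas phase wherever nothing else is named, with each barrier counted from the separated molecules. The calculation finds a barrier in electronic energy above the separated molecules at ωB97M-V/def2-TZVP//B3LYP-D3(BJ)/def2-SVP in the gas phase that comes to 20.3 kcal/mol. The blind forecast of 27.0 kcal/mol for the barrier in electronic energy above the separated molecules at ωB97M-V/def2-TZVP//B3LYP-D3(BJ)/def2-SVP in the gas phase came out 6.7 kcal/mol too high.

You can quote this same saddle point in other kinds of energy, so let us go through them. Zero-point energy is the vibrational energy that a molecule keeps even at absolute zero. Include it and you have a barrier in electronic energy with zero-point energy above the separated molecules at ωB97M-V/def2-TZVP//B3LYP-D3(BJ)/def2-SVP in the gas phase that comes to 21.6 kcal/mol. Next comes a barrier in enthalpy above the separated molecules at ωB97M-V/def2-TZVP//B3LYP-D3(BJ)/def2-SVP in the gas phase that comes to 21.0 kcal/mol. Turn to free energy and you reach a barrier in free energy (harmonic, 1 atm) above the separated molecules at ωB97M-V/def2-TZVP//B3LYP-D3(BJ)/def2-SVP in the gas phase that comes to 35.5 kcal/mol. What do the low modes do? Treated after Grimme, they give a barrier in free energy (low modes after Grimme, 1 atm) above the separated molecules at ωB97M-V/def2-TZVP//B3LYP-D3(BJ)/def2-SVP in the gas phase that comes to 36.4 kcal/mol. And the standard state? There you find a barrier in free energy (harmonic, 1 M) above the separated molecules at ωB97M-V/def2-TZVP//B3LYP-D3(BJ)/def2-SVP in the gas phase that comes to 33.6 kcal/mol, and with the Grimme treatment a barrier in free energy (low modes after Grimme, 1 M) above the separated molecules at ωB97M-V/def2-TZVP//B3LYP-D3(BJ)/def2-SVP in the gas phase that comes to 34.5 kcal/mol.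

What if you keep the geometries and swap the level? With the saddle point and the minima on both sides kept as optimised at B3LYP-D3(BJ)/def2-SVP, the barrier in electronic energy above the separated molecules in the gas phase comes to 15.5 kcal/mol at B3LYP-D3(BJ)/def2-SVP, 15.2 kcal/mol at B3LYP-D3(BJ)/6-31G(d), 23.2 kcal/mol at ωB97X-D/def2-TZVP and 20.3 kcal/mol at ωB97M-V/def2-TZVP. Take two of these in turn. Set against B3LYP-D3(BJ)/def2-SVP, B3LYP-D3(BJ)/6-31G(d)//B3LYP-D3(BJ)/def2-SVP moves the barrier, counted from the separated molecules, by 0.3 kcal/mol, which counts as about the same, both in electronic energy in the gas phase. Likewise, set against B3LYP-D3(BJ)/def2-SVP, ωB97X-D/def2-TZVP//B3LYP-D3(BJ)/def2-SVP raises the barrier, counted from the separated molecules, by 7.8 kcal/mol, both in electronic energy in the gas phase.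

Where does the step lead? The path has a reaction energy in electronic energy between the minima at the two ends of the path at B3LYP-D3(BJ)/def2-SVP in the gas phase that comes to -14.2 kcal/mol. It also has a reaction energy in electronic energy between the minima at the two ends of the path at ωB97M-V/def2-TZVP//B3LYP-D3(BJ)/def2-SVP in the gas phase that comes to -21.4 kcal/mol. The step shows a reaction energy in electronic energy between the separate, relaxed molecules of the two sides at ωB97M-V/def2-TZVP//B3LYP-D3(BJ)/def2-SVP in the gas phase that comes to -28.4 kcal/mol. The blind forecast of -22.0 kcal/mol for the reaction energy in electronic energy between the separate, relaxed molecules of the two sides at ωB97M-V/def2-TZVP//B3LYP-D3(BJ)/def2-SVP in the gas phase came out 6.4 kcal/mol too high.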